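`F/[CH:9]=[CH:6]/[CH:4]=[CH2:5].CC(C)[CH:3]=[O:7]`

Student: How far does the barrier of this cycloaddition differ from one level of theory to another?

Tutor: Let us begin with the bonds. Two new bonds are needed: C9-C3 forms, joining the fluorine-bearing end of the diene `F/[CH:9]=[CH:6]/[CH:4]=[CH2:5]` to the carbonyl carbon of the aldehyde `CC(C)[CH:3]=[O:7]`, and C5-O7 forms, joining the methylene end of the diene to the carbonyl oxygen. Inside the diene, C9-C6 drops to a single bond and C4-C5 drops to a single bond, while C6-C4 rises to a double bond. In the aldehyde, C3-O7 drops to a single bond. The result is `CC(C)[C@@H:3]1[C@@H:9](F)[CH:6]=[CH:4][CH2:5][O:7]1`, in which fluorine on C9 and the isopropyl group on C3 stand on neighbouring ring carbons. At the saddle point the reacting atoms form a ring of six atoms, and its shape is exo.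

Now to how the numbers were obtained. The saddle point and the minima on both sides were optimised at B3LYP-D3(BJ)/def2-SVP in the gas phase. Every other level is a single point on those same structures. That leaves your question in two parts. What does going to each of the other levels do to the barrier? And how high is the barrier at each of them?

A convention is needed before any energy appears: energies are given in electronic energy at B3LYP-D3(BJ)/def2-SVP in the gas phase, unless something else is named, and a barrier is counted from the separated molecules.

The shifts come before the barriers themselves. I take the level that keeps the same functional name and changes the basis set, and for it the calculation finds this: set against B3LYP-D3(BJ)/def2-SVP, B3LYP-D3(BJ)/6-31G(d)//B3LYP-D3(BJ)/def2-SVP moves the barrier, counted from the separated molecules, by 1.0 kcal/mol, which counts as about the same, both in electronic energy in the gas phase. Then comes the level whose name changes in both parts: set against B3LYP-D3(BJ)/def2-SVP, ωB97M-V/def2-TZVP//B3LYP-D3(BJ)/def2-SVP raises the barrier, counted from the separated molecules, by 5.7 kcal/mol, both in electronic energy in the gas phase.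

With the shifts in hand, we can turn to the heights for this one saddle point, in the same order of levels: on the geometries optimised at B3LYP-D3(BJ)/def2-SVP, the saddle point's and those of the minima on both sides, the barrier in electronic energy above the separated molecules in the gas phase comes to 22.6 kcal/mol at B3LYP-D3(BJ)/def2-SVP, 21.7 kcal/mol at B3LYP-D3(BJ)/6-31G(d) and 28.4 kcal/mol at ωB97M-V/def2-TZVP.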